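`[CH:2]#[N+:1][NH-:9].c1ccc([C:5]#[CH:6])nc1`

Two bonds have to be made: C2-C5 forms and N9-C6 forms. No bond is broken outright. The partners are `[CH:2]#[N+:1][NH-:9]`, a chain of three heavy atoms with C2 at one end and N9 at the other, and `c1ccc([C:5]#[CH:6])nc1`, an alkyne whose inner carbon C5 carries the pyridine ring and whose outer carbon C6 carries a hydrogen. The product is `c1ccc(-[c:5]2[cH:2][n:1][nH:9][cH:6]2)nc1`.

What do the drawn structures say about the ring that closes? C2 is joined to N1, N1 to N9, and C5 to C6. Once the ends of the chain are tied to the two alkyne carbons, a five-membered ring exists, with the pyridine ring attached at C5. The formal charges drawn on N1 and N9 in the three-atom partner are gone in the product. The triple bonds drawn between C2 and N1 and between C5 and C6 are no longer triple in the product ring.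

Several things stay open. Where do the atoms stand at the start of the stretch in which the bonds change, and what is the energy there? How high is the barrier? Where on the path does the transition state lie? Do the bond changes come in one stage or in several? And where does the path end?

Two conventions are needed for the answers. For the energies, the level is B3LYP-D3(BJ)/def2-SVP in the gas phase and the energies are given in electronic energy, unless something else is named; a barrier is counted from the complex of the two partners. For the bonds, by bond order is meant the Wiberg bond order in the IAO basis.

The place to start is the reactant end, and the things to look at are the two gaps between the partners, one at each end of the chain. In the calculation, 1% into the stretch of the path in which the bonds change, the electronic energy at B3LYP-D3(BJ)/def2-SVP in the gas phase stands at 11.0 kcal/mol above the complex of the two partners; C2-C5 is 2.60 Å long (bond order 0.07), N9-C6 is 2.66 Å long (0.07).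

How high is the top of the path? The optimised saddle point gives a barrier in electronic energy above the complex of the two partners at B3LYP-D3(BJ)/def2-SVP in the gas phase that comes to 13.5 kcal/mol. A single-point energy on the same geometry gives a barrier in electronic energy above the complex of the two partners at ωB97M-V/def2-TZVP//B3LYP-D3(BJ)/def2-SVP in the gas phase that comes to 13.6 kcal/mol.

Where on the path is that top? Along the computed path, the transition state comes at 21% of the stretch of the path in which the bonds change. As for its character, judged by how far the bond changes have come, the transition state is early.

Which of the two new bonds has come further at that place? By the bond orders, at the transition state, C2-C5 and N9-C6 are about equally far along.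

Is there any pause between the bond changes? According to the computed path, along the path the bonds change in one stage.

What remains is the product end. The things to look at there are again the two contacts that close the ring, now as ring bonds, and the energy of the closed ring. At the end of the path, 100% into the stretch of the path in which the bonds change, the electronic energy at B3LYP-D3(BJ)/def2-SVP in the gas phase stands at 88.4 kcal/mol below the complex of the two partners; C2-C5 is 1.46 Å long (bond order 1.22), N9-C6 is 1.44 Å long (1.22).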